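`C=[C:9](C)[NH:4][C:6](O)=[CH2:2]`

Both reactants are built on one nitrogen, N4, which bears a hydrogen and two alkenyl arms. One arm begins at C9, which carries a methyl group and a terminal methylene group. The other begins at C6, which is doubly bonded to the methylene carbon C2 and carries one further group. The hydroxy member is `C=[C:9](C)[NH:4][C:6](O)=[CH2:2]`, and the amino member is `C=[C:9](C)[NH:4][C:6](N)=[CH2:2]`.

Which bonds must change? Set beside the reactant, the product `[H]/[N:4]=[C:6](\O)[CH2:2][C:9](=C)C` has a new bond C9-C2, and N4-C9 is lost. N4-C6 rises to a double bond. C6-C2 drops to a single bond. The reacting atoms C9, N4, C6 and C2 make a ring of four atoms at the transition state.

Where does the varied group sit? It stands on C6, an atom that neither gains nor loses a neighbour but lies next to both N4 and C2, inside the ring of reacting atoms.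

What would one expect from the structures alone? The forecaster reasoned that a donor group on C6 would push electron density toward C2 and would stabilise positive character gathering around C6 and N4 at the transition state. The forecaster judged the amino group to be the better donor of the two, and it reasoned that this group would also stabilise the product more. The amino member was therefore expected to have the lower barrier. The forecaster thought the gap should be clear but limited, since the hydroxy group would be a donor of the same kind.

For the energies, the level is B3LYP-D3/TZVP in the gas phase and the energies are given in electronic energy, unless something else is named; a barrier is counted from the reactant as the data set optimised it on its own. The energies are the RGD1 data set's own, at B3LYP-D3/TZVP; the set assigned each saddle point to its reaction with a trained classifier and reports no path followed from any of them at a DFT level; bond orders and charges are ours, at B3LYP-D3(BJ)/def2-SVP on the data set's geometries. On which member lies below: the blind forecast that the amino member would have the lower barrier holds: the barrier in electronic energy at B3LYP-D3/TZVP in the gas phase (above the reactant as the data set optimised it on its own) for the amino member, 62.5 kcal/mol, is lower than that for the hydroxy member, 67.9 kcal/mol. As for the size of the difference, the blind forecast of 3.0 kcal/mol for the gap by which the amino member would lie below the other, both barriers taken in electronic energy at B3LYP-D3/TZVP in the gas phase (above the reactant as the data set optimised it on its own), came out 2.4 kcal/mol too small. From one member to the other, the barrier in electronic energy at B3LYP-D3/TZVP in the gas phase (above the reactant as the data set optimised it on its own) of the hydroxy member lies 5.4 kcal/mol above that of the amino member.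

How do the two saddle points look? For what follows, by bond order is meant the Wiberg bond order in the IAO basis, by charge the IAO charge, at B3LYP-D3(BJ)/def2-SVP on the data set's geometries. The bond next to ask about is C9-C2, whose carbon C2 is attached to C6. In the calculation, at the transition state of the hydroxy member, C9-C2 is further along than N4-C9, and C9-C2 is further along than N4-C9 at the transition state of the amino member. For the position of the saddle point, the transition state is central in both members.

What differs between them? On the atom C2, the charge on C2 at the transition state of the amino member, -0.38 e, is more positive than that at the transition state of the hydroxy member, -0.41 e. On how evenly the bonds change, the synchronicity at the transition state of the hydroxy member, 0.72, is larger than that at the transition state of the amino member, 0.66. For the rest, the two members are about the same in the mean share of their change in bond order that the two forming and breaking bonds have made, the charge on C9 and the charge on N4, all at the transition state.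

What of the product side? Computed for both, the reaction energy in electronic energy at B3LYP-D3/TZVP in the gas phase (between the molecules of the two sides, each as the data set optimised it on its own) for the amino member, -11.7 kcal/mol, is higher than that for the hydroxy member, -14.1 kcal/mol. At this level, and counted from each member's own reactant, the guess that the amino group would stabilise the product more does not hold.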